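The reactant `CC(=O)O[C@H]1C[C@@H:2]2[CH:4]=[CH:1][C@H:5]1[C:7](=O)[O:3]2` is a bridged cyclic ester built on a six-membered carbocycle. Two bridgehead carbons, C2 and C5, are linked by three bridges of two atoms each. One bridge is the double bond between C1 and C4, with C4 bonded to C2 and C1 bonded to C5. Another is the ester unit: the ring oxygen O3 stands on C2, the carbonyl carbon C7 stands on C5, and O3 and C7 are bonded to each other. The third bridge is saturated. It consists of a methylene group next to C2 and, next to C5, a ring carbon that carries an acetate ester group through oxygen.

The reaction as drawn is `CC(=O)O[C@H]1C[C@@H:2]2[CH:4]=[CH:1][C@H:5]1[C:7](=O)[O:3]2>>O=[C:7]=[O:3].CC(=O)O[C@H]1C[CH:2]=[CH:4][CH:1]=[CH:5]1`. The step drawn here, read from left to right, is a retro-Diels-Alder loss of carbon dioxide from the bicyclic adduct of a 2-pyrone and an alkene. The drawing asks for two bonds to break, C5-C7 and C2-O3. C1-C4 drops to a single bond, while C5-C1 and C4-C2 each rise to a double bond. O3-C7 rises to a double bond, and C7 leaves with both its oxygens as carbon dioxide. The acetate ester group remains on its carbon in the six-membered ring. What remains open is how these changes run along the path.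

For the energies that appear below, unless something else is named, barriers are counted from the minimum at the reactant end of the path and given in electronic energy, in the gas phase, at B3LYP-D3(BJ)/def2-SVP. The bond orders are of Wiberg's kind, in the IAO basis and the charges are IAO charges.

On the computed path, the atoms to watch are C2, O3, C5 and C7: 1% of the way along the stretch of the path in which the bonds change, the electronic energy at B3LYP-D3(BJ)/def2-SVP in the gas phase lies 6.8 kcal/mol above the minimum at the reactant end of the path; C5-C7 measures 1.53 Å (bond order 0.92), C2-O3 measures 1.61 Å (0.82).

Do C5-C7 and C2-O3 break together, or one after the other? Along the path C5-C7 lags behind C2-O3. How far along the stretch does each of them get half changed? C2-O3 is half changed at 38% of the stretch of the path in which the bonds change, and C5-C7 is half changed at 59% of that stretch.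

And where does the transition state lie? The transition state lies at 51% of that stretch. The climb to it comes out as a 31.2 kcal/mol barrier at B3LYP-D3(BJ)/def2-SVP in the gas phase, in electronic energy, above the minimum at the reactant end of the path. Beside it the calculation places a 38.4 kcal/mol barrier at ωB97M-V/def2-TZVP//B3LYP-D3(BJ)/def2-SVP in the gas phase, in electronic energy, above the minimum at the reactant end of the path. How far have the bond changes come there? Judged by how far the bond changes have come at the transition state, 53% on average (under 40% early, over 60% late), the transition state is central; the per cent of the stretch says where it lies on the way, which is another measure. The path has a single stage.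

Return now to C2-O3 and C5-C7: 51% of the way along the stretch of the path in which the bonds change, the electronic energy at B3LYP-D3(BJ)/def2-SVP in the gas phase lies 31.2 kcal/mol above the minimum at the reactant end of the path; C5-C7 measures 1.78 Å (bond order 0.59), C2-O3 measures 2.18 Å (0.28). From the point at 51% of that stretch the energy has 41.8 kcal/mol yet to fall to the minimum at the product end of the path. The step as a whole has a -10.6 kcal/mol reaction energy at B3LYP-D3(BJ)/def2-SVP in the gas phase, in electronic energy, between the minima at the two ends of the path.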